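`CC(=O)/[CH:3]=[N+:8](/C)[O-:5].c1ccc(C[C:2]#[CH:7])nc1>>CC(=O)[C@H:3]1[N:8](C)[O:5][C:2](Cc2ccccn2)=[CH:7]1`

`CC(=O)/[CH:3]=[N+:8](/C)[O-:5].COC(=O)CC[C:2]#[CH:7]>>COC(=O)CC[C:2]1=[CH:7][C@H:3](C(C)=O)[N:8](C)[O:5]1`

The two reactions drawn here belong to one class: read from left to right, each is a 1,3-dipolar cycloaddition of a nitrone to an alkyne.

The single change between the two structures lies in the alkyne, whose internal carbon C2 carries a methylene group: in the 2-pyridyl member that methylene bears a 2-pyridyl ring, bonded through the ring carbon next to the ring nitrogen, and in the (methoxycarbonyl)methyl member it bears a (methoxycarbonyl)methyl group, a second methylene ending in a methyl ester. The other end of the alkyne, C7, carries a hydrogen. The nitrone is the same molecule in both reactions: C3 holds a hydrogen and an acetyl group and is double-bonded to N8, N8 holds a methyl group and O5, and the drawing puts a positive charge on N8 and a negative charge on O5. In each reaction two bonds form, C3-C7 and O5-C2, and no pair of bonded atoms is parted. C3-N8 drops to a single bond. C7-C2, a triple bond in the alkyne, is a double bond in the product. The changed group sits further off: the methylene carbon is next to C2, and the group stands on that methylene. Each product is a neutral five-membered ring of C3, N8, O5, C2 and C7, with the acetyl group on C3, the methyl group on N8 and the side chain of the alkyne on C2.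

Electronic energy and the gas phase apply to every barrier here; gaps of 1.0 kcal/mol or less are left uncalled; for either member a barrier is the height above the separated molecules; the geometries come from B3LYP-D3(BJ)/def2-SVP for both levels. At B3LYP-D3(BJ)/def2-SVP one finds a barrier of 7.0 kcal/mol for the 2-pyridyl member and of 5.6 kcal/mol for the (methoxycarbonyl)methyl member; the (methoxycarbonyl)methyl member's is the lower by 1.4 kcal/mol. For the 2-pyridyl member the barrier at B3LYP-D3(BJ)/def2-TZVP is 11.7 kcal/mol, for the (methoxycarbonyl)methyl member it is 11.4 kcal/mol, a gap of 0.3 kcal/mol: too close to call. Between B3LYP-D3(BJ)/def2-SVP and B3LYP-D3(BJ)/def2-TZVP the two barriers move by +4.7 kcal/mol (the 2-pyridyl member) and +5.8 kcal/mol (the (methoxycarbonyl)methyl member): the gap (the (methoxycarbonyl)methyl member's barrier less the 2-pyridyl member's) goes from -1.4 kcal/mol to -0.3 kcal/mol and so moves by 1.1 kcal/mol. For the 438 pairs counted in this class, which 420 reactions make up, 4.9 kcal/mol is the median size of a barrier's move and 0.4 kcal/mol that of a gap's; eight of ten gaps move by 0.8 kcal/mol or less; where the gap is called at B3LYP-D3(BJ)/def2-SVP, in 285 pairs, the order holds at B3LYP-D3(BJ)/def2-TZVP in 253, turns in none and is too close to call in 32; this pair is among those counted. Where a further pair of the class comes in, the gap at B3LYP-D3(BJ)/def2-TZVP is usually found within 0.8 kcal/mol of the gap at B3LYP-D3(BJ)/def2-SVP; a single barrier is another matter: its median move, 4.9 kcal/mol, is at least twice the gap's, 0.4 kcal/mol; how true either level is lies outside these numbers. With 1.1 kcal/mol, the move of this pair's gap lies beyond the allowance of 0.8 kcal/mol; the order of the two is called at B3LYP-D3(BJ)/def2-SVP and too close to call at B3LYP-D3(BJ)/def2-TZVP.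

How often such an estimate holds was counted on some computed cases of the class; for further cases it may hold less often.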